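`CC(=O)/[CH:3]=[N+:2](\C)[CH2-:7].C/[CH:5]=[CH:6]\OC(F)(F)F`

Start with what sits on the reacting atoms. C3 carries an acetyl group and is double-bonded to N2. N2 carries the formal positive charge, a methyl group and C7, a methylene end with the formal negative charge. On the alkene, C5 carries a methyl group and C6 a trifluoromethoxy group. As drawn: `CC(=O)/[CH:3]=[N+:2](\C)[CH2-:7].C/[CH:5]=[CH:6]\OC(F)(F)F>>CC(=O)[C@@H:3]1[N:2](C)[CH2:7][C@@H:6](OC(F)(F)F)[C@H:5]1C`. As drawn, from left to right, this step is a 1,3-dipolar cycloaddition of an azomethine ylide to an alkene. Two bonds form, C3-C5 and C7-C6. The product `CC(=O)[C@H]1[C@H](C)[C@H](OC(F)(F)F)CN1C` holds a five-membered ring with one nitrogen in it.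

What would one expect from these structures? The forecaster reasoned that the acetyl group would pull density out of the ylide. It thought C7 would be the more carbanion-like end of the ylide, probably mistakenly, as that end is more likely the acetyl-bearing C3. The forecaster judged the pairing of C7 with the oxygen-bearing C6 to be somewhat mismatched. It concluded that this mismatch would push the barrier up. The forecaster expected the step to be strongly exothermic, with a pi bond and the delocalized ylide traded for sigma bonds. It reasoned that the lost conjugation would offset part of that gain.

Now the energies: unless something else is named, an energy here is an electronic energy at ωB97M-V/def2-TZVP on geometries from B3LYP-D3(BJ)/def2-SVP in the gas phase and a barrier is counted from the separated molecules. The transition state in the calculation is exo, with the acetyl carbonyl group s-cis to the reacting C3-N2 double bond. It carries a 5.5 kcal/mol barrier above the separated molecules, in electronic energy at ωB97M-V/def2-TZVP//B3LYP-D3(BJ)/def2-SVP in the gas phase. On this barrier, the blind forecast of 15.0 kcal/mol for the barrier in electronic energy above the separated molecules at ωB97M-V/def2-TZVP//B3LYP-D3(BJ)/def2-SVP in the gas phase lies 9.5 kcal/mol over the calculated value.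

Next, go through the kinds of energy for this same saddle point. Zero-point energy is the vibrational energy that a molecule keeps even at absolute zero. With it included, the calculation has a 6.8 kcal/mol barrier above the separated molecules, in electronic energy with zero-point energy at ωB97M-V/def2-TZVP//B3LYP-D3(BJ)/def2-SVP in the gas phase. Enthalpy comes next, with a 6.3 kcal/mol barrier above the separated molecules, in enthalpy at ωB97M-V/def2-TZVP//B3LYP-D3(BJ)/def2-SVP in the gas phase. The free energy step brings a 20.2 kcal/mol barrier above the separated molecules, in free energy (harmonic, 1 atm) at ωB97M-V/def2-TZVP//B3LYP-D3(BJ)/def2-SVP in the gas phase. Giving the low modes their own treatment leads to a 20.9 kcal/mol barrier above the separated molecules, in free energy (low modes after Grimme, 1 atm) at ωB97M-V/def2-TZVP//B3LYP-D3(BJ)/def2-SVP in the gas phase. Changing the standard state in the harmonic case gives an 18.3 kcal/mol barrier above the separated molecules, in free energy (harmonic, 1 M) at ωB97M-V/def2-TZVP//B3LYP-D3(BJ)/def2-SVP in the gas phase. The same change with the treated low modes gives a 19.0 kcal/mol barrier above the separated molecules, in free energy (low modes after Grimme, 1 M) at ωB97M-V/def2-TZVP//B3LYP-D3(BJ)/def2-SVP in the gas phase.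

All of those count from the separated molecules. The two partners also form a complex at the reactant end of the path, and the count can start there. From that complex, the calculation finds an 11.2 kcal/mol barrier above the complex of the two partners, in electronic energy at ωB97M-V/def2-TZVP//B3LYP-D3(BJ)/def2-SVP in the gas phase. The free energy count from the same complex comes out as a 12.9 kcal/mol barrier above the complex of the two partners, in free energy (low modes after Grimme, 1 atm) at ωB97M-V/def2-TZVP//B3LYP-D3(BJ)/def2-SVP in the gas phase.

Last, where the step leads. The path has a -47.2 kcal/mol reaction energy between the minima at the two ends of the path, in electronic energy at ωB97M-V/def2-TZVP//B3LYP-D3(BJ)/def2-SVP in the gas phase. The same minima show a -36.9 kcal/mol reaction energy between the minima at the two ends of the path, in electronic energy at B3LYP-D3(BJ)/def2-SVP in the gas phase. The separate molecules give a -61.3 kcal/mol reaction energy between the separate, relaxed molecules of the two sides, in electronic energy at ωB97M-V/def2-TZVP//B3LYP-D3(BJ)/def2-SVP in the gas phase. The blind forecast of -40.0 kcal/mol for the reaction energy in electronic energy between the separate, relaxed molecules of the two sides at ωB97M-V/def2-TZVP//B3LYP-D3(BJ)/def2-SVP in the gas phase lies 21.3 kcal/mol over the calculated value.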